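`[H]/N=[CH:6]\[O:9][CH:3]1C[CH2:2]1`

A ring of four atoms at the saddle point, C2, C3, O9 and C6, holds every bond that changes in this step: `[H]/N=[CH:6]\[O:9][CH:3]1C[CH2:2]1>>[H]/N=[CH:6]\[CH2:2]C[CH:3]=[O:9]`. A class here gathers steps in which the same bonds change; in this step a carbon-carbon bond forms, a carbon-carbon bond breaks, a carbon-oxygen bond breaks and a carbon-oxygen single bond becomes a double bond; its fellow members are steps that start from one molecule, from two public data sets, recomputed here. Of a structure only the changing bonds, and which of them have an atom in common, decide on membership; 10 non-hydrogen atoms is the largest member's size. The reactant is cyclopropyl formimidate, an uncharged molecule built on a three-membered carbocycle of C3, C2 and one unlabelled methylene carbon. C3 is the ring carbon that bears one hydrogen and O9. C2 is a ring methylene with two hydrogens and no further group. O9 bridges C3 and C6. C6 is the imidate carbon: it bears one hydrogen and a double bond to a nitrogen that carries a hydrogen of its own. C3-C2 breaks, so the three-membered ring opens. C6-O9 breaks, so O9 parts from the imidate carbon and is bonded to C3 alone. C2-C6 forms, and C3-O9 rises to a double bond. The product is an open-chain imino aldehyde with no ring. Its new features are an aldehyde group, in which C3 bears one hydrogen and a double bond to O9, and a new carbon-carbon bond, through which the imine carbon C6 now bears the methylene carbon C2. Both barriers count from the minimum at the reactant end of the path, at B3LYP-D3(BJ)/def2-SVP, with geometries and harmonic frequencies of that level, as an ideal gas at 298.15 K and 1 atm; in this class one molecule passes through the saddle point. Zero-point energy, thermal enthalpy and entropy all change on the way up; the first two changes, and minus the temperature times the third, make the electronic barrier a free energy of activation. -3.0 kcal/mol: that is the correction of this step, whose barrier is 77.0 kcal/mol in electronic energy and 74.0 kcal/mol in free energy. -2.6 kcal/mol is the median correction over 101 of the class's steps, and -4.7 kcal/mol to -1.3 kcal/mol holds four in five of them; the step told here lies inside that range. On a further step of the class take 2.6 kcal/mol off the electronic barrier and keep a margin of 2.1 kcal/mol: that held in at least four of five counted steps. Here: 77.0 kcal/mol less 2.6 kcal/mol leaves 74.4 kcal/mol, against 74.0 kcal/mol computed: 0.4 kcal/mol apart, inside the margin.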